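Bonds to account for in `N#C[C:7]#[N+:6][N-:3]c1ccccc1.c1coc([CH:5]=[O:1])n1>>N#C[C:7]1=[N:6][N:3](c2ccccc2)[C@@H:5](c2ncco2)[O:1]1`: C7-O1 and N3-C5 form, and no bond breaks as drawn. C7-N6 goes from triple to double, and O1-C5 drops to a single bond. N6-N3 is drawn single on both sides. The step drawn here, read from left to right, is a 1,3-dipolar cycloaddition of a nitrile imine to a carbonyl group. Partner A is `N#C[C:7]#[N+:6][N-:3]c1ccccc1`, which bears N3, N6 and C7, and partner B is `[O:1]=[CH:5]c1ncco1`, which bears O1 and C5.

Now the surroundings of the reacting atoms. Partner A is drawn with a positive charge on N6 and a negative charge on N3, and the product is drawn with neither. C7, N6 and N3 make a chain of three atoms, and the new bonds go to its two ends. The cyano group stands on C7 and a phenyl group on N3. On partner B, O1 and C5 are the two atoms of the carbonyl group, and C5 also carries one hydrogen and an oxazole ring. The product has a new five-membered ring, and the cyano group, the phenyl group and the oxazole ring all stay on it as substituents.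

Things to settle: does the path stop at an intermediate on the way? How long are the new bonds at the saddle point, and has one of them come further? Which partner gives electrons? What does it cost to bend each partner into shape? How high is the barrier, and where does the step end?

In the calculation, the path has a single stage. The transition state has lengths of 2.01 Å for C7-O1 and 2.21 Å for N3-C5 at the transition state. The closed ring has C7-O1 measuring 1.37 Å at the product end of the path and N3-C5 measuring 1.47 Å.

How far has each bond come? Charges are IAO charges and bond orders are Wiberg bond orders in the IAO basis, at B3LYP-D3(BJ)/def2-SVP. The saddle point has C7-O1 with a bond order of 0.28 at the transition state and N3-C5 with a bond order of 0.26. C7-O1 and N3-C5 are about equally far along at the transition state. On average the two forming bonds stand at 27% of their change in bond order at the transition state. Among the bonds already present, the same point has C7-N6 with a bond order of 1.94, O1-C5 with a bond order of 1.57 and N6-N3 with a bond order of 1.43. Where between reactants and product does this structure lie? The saddle point is early.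

Next, the direction of electron flow. Partner A has given up 0.08 e of charge at the transition state, and partner B has taken up 0.08 e of charge at the transition state. On N3 itself, the reactant end of the path has -0.22 e on N3 at the reactant end of the path, and the transition state has -0.15 e on N3 at the transition state. For the frontier orbitals, the gap from the HOMO of partner A to the LUMO of partner B at B3LYP-D3(BJ)/def2-SVP, 3.9 eV, is smaller than the gap from the HOMO of partner B to the LUMO of partner A at B3LYP-D3(BJ)/def2-SVP, 5.1 eV.

Now energies. What follows is electronic energy at ωB97M-V/def2-TZVP on geometries from B3LYP-D3(BJ)/def2-SVP in the gas phase, with each barrier counted from the separated molecules, wherever nothing else is named. What about the price of bending? The electronic distortion energy of partner A at B3LYP-D3(BJ)/def2-SVP in the gas phase, 16.1 kcal/mol, is larger than that of partner B, 3.5 kcal/mol. Against this stands an electronic interaction energy of -18.1 kcal/mol between the two distorted partners at the transition state at B3LYP-D3(BJ)/def2-SVP in the gas phase.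

How high is the barrier? The calculation gives a barrier of 3.1 kcal/mol in electronic energy above the separated molecules at ωB97M-V/def2-TZVP//B3LYP-D3(BJ)/def2-SVP in the gas phase. And the end of the step? The computed value there is a reaction energy of -56.5 kcal/mol in electronic energy between the separate, relaxed molecules of the two sides at ωB97M-V/def2-TZVP//B3LYP-D3(BJ)/def2-SVP in the gas phase.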